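`CC(C)(C)[C:6]1=[CH:8][C@H:9]2O[C@@H:3]1[CH:1]=[CH:2]2`

Groups on the drawing: the tert-butyl group sits on C6, right next to bridgehead C3, and each of the other five reacting carbons, C1, C2, C3, C8 and C9, carries one hydrogen. The reaction as drawn: `CC(C)(C)[C:6]1=[CH:8][C@H:9]2O[C@@H:3]1[CH:1]=[CH:2]2>>CC(C)(C)[c:6]1[cH:8][cH:9]o[cH:3]1.[CH:2]#[CH:1]`. The step drawn here, read from left to right, is a retro-Diels-Alder loss of an alkyne from a 7-oxanorbornadiene to a furan.

Notes on the reactant. Six ring carbons make up a six-membered ring, and one oxygen bridges across it, which also gives two five-membered rings that contain that oxygen. C3 and C9 are the bridgeheads, each bonded to the oxygen. Two carbon bridges run between them. One is C6 and C8, joined by a double bond, with C6 on C3 and C8 on C9. The other is C1 and C2, also joined by a double bond, with C1 on C3 and C2 on C9. The tert-butyl group is on the C6 and C8 bridge, and the C1 and C2 bridge bears hydrogens and nothing else.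

Which bridge leaves? The one with C1 and C2. C9-C2 breaks and C3-C1 breaks, and no new bond joins two atoms that were apart. Each bridgehead is left with one carbon neighbour: C3 keeps C6, and C9 keeps C8. The oxygen keeps its bonds to C3 and C9. C1-C2 rises to a triple bond, and that pair comes away as acetylene, with one hydrogen on each carbon. C9-C8 rises to a double bond, C6-C3 rises to a double bond, and C8-C6 drops to a single bond.

New in the product is a five-membered furan ring, oxygen included. In it, C3 and C9 stand directly on the oxygen with one hydrogen each, C8 keeps its hydrogen, and C6 bears the tert-butyl group.

Counted from the reactant at its lowest located minimum; in this class one molecule passes through the saddle point; all at B3LYP-D3(BJ)/def2-SVP, geometries and harmonic frequencies too, as an ideal gas at 298.15 K and 1 atm. Added here are the changes in zero-point energy and thermal enthalpy and the entropy term, which is minus the temperature times the change in entropy. A correction of -3.8 kcal/mol leads from 37.5 kcal/mol in electronic energy to 33.7 kcal/mol in free energy. One molecule keeps its translation and nearly all its rotation: the entropy term alone comes to -1.2 kcal/mol. 196 reactions counted for the class: a median correction of -3.8 kcal/mol, four in five between -4.4 kcal/mol and -3.0 kcal/mol; here it lies inside that range. Taking 3.8 kcal/mol off the electronic barrier of each of these reactions gave the one in free energy to within 0.8 kcal/mol in at least four cases in five: the margin to keep. 37.5 kcal/mol less 3.8 kcal/mol leaves 33.7 kcal/mol; computed: 33.7 kcal/mol; the gap, 0.0 kcal/mol, lies inside the margin.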